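At what point on its path does the saddle point of this step lie, and where does that stand among steps of its kind: `COC(=O)[C@H]1[C@H](C(F)(F)F)[C@@H:9]2[CH:6]=[N:2][C@@:3]1(C)[N:5]=[N:7]2>>COC(=O)[C@H]1[C@H](C(F)(F)F)[CH:9]=[CH:6][N:2]=[C:3]1C.[N:7]#[N:5]`?

The bonds to break are two, C3-N5 and N7-C9, and the list of bonds to make between separate atoms is empty. As drawn, from left to right, this step is a retro-Diels-Alder loss of dinitrogen from the bicyclic adduct of an azine and an alkene.

Now let us read the reactant, `COC(=O)[C@H]1[C@H](C(F)(F)F)[C@@H:9]2[CH:6]=[N:2][C@@:3]1(C)[N:5]=[N:7]2`, atom by atom. C3 and C9 are the two bridgehead atoms of the bicyclic skeleton, and three links of two atoms each run between them. One link is N5 and N7, joined by a double bond, with N5 on C3 and N7 on C9. The second link is N2 and C6, also joined by a double bond, with N2 on C3 and C6 on C9. The third link is a pair of saturated carbons that carry no labels: the one bonded to C3 bears the ester group, and the one bonded to C9 bears the trifluoromethyl group. Any two links close a six-membered ring with the bridgeheads, and the ring of C3, N5, N7, C9, C6 and N2 is one of the two that open.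

Next, look at what the reacting atoms carry. C3 bears a methyl group and has no hydrogen, which makes it a quaternary carbon. C9 bears one hydrogen, and so does C6. The ester group stands on the carbon next to C3, and the trifluoromethyl group on the carbon next to C9.

Then we can walk through the changes. N5-N7 rises to a triple bond, and the two nitrogens leave as dinitrogen, `N#N`. In the ring that stays, C3-N2 rises to a double bond, C6-N2 drops to a single bond, and C9-C6 rises to a double bond. That gives the product `COC(=O)[C@@H]1[C:3](C)=[N:2][CH:6]=[CH:9][C@H]1C(F)(F)F`, a six-membered ring with N2 as its one nitrogen. The methyl group is still on C3, and C9 and C6 each keep their hydrogen. The stereocentres at C3 and C9 are gone, while the two unlabelled carbons keep theirs, along with the ester and trifluoromethyl groups.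

So how far have C3-N5 and N7-C9 come at the saddle point?

Counted from the minimum at the reactant end of the path, the energies are electronic, at B3LYP-D3(BJ)/def2-SVP in the gas phase; how far a bond has come is measured by the share made of its change in Wiberg bond order from end to end of the path. The step has a barrier of 6.4 kcal/mol and a reaction energy of -36.2 kcal/mol. The saddle point has C3-N5 at 1.80 Å (bond order 0.58) and N7-C9 at 1.83 Å (bond order 0.58). 37%: so far, on the mean, the two breaking bonds have come at the saddle point; over 376 steps of the class, computed alike, the median is 39%, and the middle eight tenths run from 36% to 42%: this step lies at the lower edge of that span, within a point of its end. Halved at the median of their reaction energies, -35.3 kcal/mol, these steps show a median of 38% at the saddle points of the more downhill half and of 39% in the other half: within a point of each other: in this class the two halves do not part; this step is of the more downhill half. Three classes, computed alike and ordered by their median reaction energies, each with that median and, behind it, the median of how far the bonds have come at its saddle points: this step's class, 376 steps: -35.3 kcal/mol, 39%; a ring closure of an N-acyl nitrile imine to a 1,3,4-oxadiazole, 101 steps: -31.7 kcal/mol, 16%; a [2+2] cycloreversion of a beta-lactam to an alkene and an isocyanate, 36 steps: +13.8 kcal/mol, 66%. In this step's class the bonds have come within 3 points of the class's median in eight of ten or more of the steps: so much to allow for on a next step of the class. At the more reliable ωB97M-V/def2-TZVP the median reaction energy for the ring closure of an N-acyl nitrile imine to a 1,3,4-oxadiazole would be about -41 kcal/mol in place of -31.7 kcal/mol.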